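Student: How high is the barrier for moving the acetyl group from nitrogen to oxygen in `CC(=O)N(O)C(=O)O`, and what does the transition state look like?

Let us begin with what a forecaster could see and what was hidden. Visible were the two structures, `C[C:5](=O)[N:2](O)[C:1](O)=[O:4]` and `C[C:5](=O)[O:4]/[C:1](O)=[N:2]/O`, the list of bonds that change, and the method to be used. Hidden was every number of the calculation. The drawings tell this story: the acetyl carbon C5 sits on N2, which also carries a hydroxyl group and the acid carbon C1. In the product, C5 is attached to O4, the former carbonyl oxygen on C1. C5-O4 forms and N2-C5 breaks. N2-C1 rises to a double bond, and C1-O4 drops to a single bond. The atoms N2, C1, O4 and C5 make up a ring of four atoms at the transition state.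

From that ring the forecaster reasoned toward the barrier. It thought that the angles at C1 and C5 would be forced away from the values they like. It reasoned that O4 should be a weak nucleophile, since its lone pairs were mistakenly thought to be engaged in the carbonyl group, when in fact they are nonbonding. The forecaster held that the hydroxyl group on N2 would help the nitrogen to leave, and that the acetyl carbonyl would steady a partly tetrahedral C5. It judged that neither effect could undo the cost of the small ring, so the climb was expected to be costly.

On the geometry, the forecaster pictured C5 between N2 and O4 with both partial bonds stretched. It reasoned that the product should not be clearly the more stable side, and that the saddle should therefore lie near the midpoint of the path. The forming bond was expected to be slightly the shorter of the two, since the forecaster thought that bond making to oxygen would run ahead of the departure from nitrogen.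

Now to the calculation, geometry before energy. The saddle point shows C5-O4 at 1.86 Å and N2-C5 at 1.95 Å at the transition state, and it carries a single imaginary frequency of 342i cm-1. For the extent of bond change one convention is needed: the bond orders are of Wiberg's kind, in the IAO basis and the charges are IAO charges, at B3LYP-D3(BJ)/def2-SVP. The migrating carbon holds a C5-O4 bond order of 0.39 at the transition state and an N2-C5 bond order of 0.37. As for the sequence, at the transition state, C5-O4 is less advanced than N2-C5. The forecaster's guess that bond making to oxygen would run ahead of the departure from nitrogen did not hold. Over both bonds, the two forming and breaking bonds have made 53% of their change in bond order on average at the transition state.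

For the energies, the level is ωB97M-V/def2-TZVP//B3LYP-D3(BJ)/def2-SVP in the gas phase and the energies are given in electronic energy, unless something else is named; a barrier is counted from the minimum at the reactant end of the path. The calculation gives a barrier of 33.1 kcal/mol in electronic energy above the minimum at the reactant end of the path at ωB97M-V/def2-TZVP//B3LYP-D3(BJ)/def2-SVP in the gas phase. Across the whole step it gives a reaction energy of 9.8 kcal/mol in electronic energy between the minima at the two ends of the path at ωB97M-V/def2-TZVP//B3LYP-D3(BJ)/def2-SVP in the gas phase.

That leaves the verdicts, one at a time. On the height of the climb, the blind forecast of 40.0 kcal/mol for the barrier in electronic energy above the minimum at the reactant end of the path at ωB97M-V/def2-TZVP//B3LYP-D3(BJ)/def2-SVP in the gas phase came out 6.9 kcal/mol too high. On the place of the saddle along the path, the blind forecast that the transition state would be central holds: the transition state is central. On the new bond to oxygen, the blind forecast of 1.82 Å for C5-O4 at the transition state came out 0.04 Å too short, which counts as a hit. On the bond to nitrogen, the forecast of 1.88 Å for N2-C5 came out 0.07 Å too short, which counts as a hit.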